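How high is the barrier when this ketene and this chlorinated benzaldehyde join into a ring, and how far does that number shift from one surrounding to another?

Let us begin with the drawings. The ketene is `C[CH:6]=[C:1]=O`. Its C6 carries a methyl group and one hydrogen, and a double bond ties C6 to C1. C1 carries no hydrogen: it has that double bond on one side and a second double bond to oxygen on the other. The aldehyde is `Clc1ccccc1[CH:9]=[O:7]`. Its C9 carries one hydrogen and a phenyl ring, and it is double-bonded to O7. The chlorine stands on the ring carbon next to the one joined to C9.

Now look at the product, `C[C@@H:6]1[C:1](=O)[O:7][C@@H:9]1c1ccccc1Cl`. Read round its ring: C6, C1, O7, C9, and back to C6. The ring as drawn has four members, three carbons and one oxygen. C1 keeps its other oxygen outside the ring as a carbonyl group, so the product is a cyclic ester. The methyl group stays on C6 and the chlorinated phenyl ring stays on C9, and those two carbons are now neighbours in the ring, each drawn with a defined configuration.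

Lay the two sides next to each other and the bookkeeping is plain. C6-C9 forms. C1-O7 forms. C6-C1 drops to a single bond, and C9-O7 drops to a single bond. No hydrogen moves and no atom leaves: every atom of both partners ends up in the product. What remains to ask about is the height of the saddle point between the partners and that product.

No structure was relaxed in a solvent: each number there rests on single points at the gas-phase geometries and is set against the gas phase; energies are electronic, at B3LYP-D3(BJ)/def2-SVP, the barrier counted from the complex of the two partners; 0.5 kcal/mol or less counts as about the same. The calculation gives a barrier of 23.9 kcal/mol in the gas phase. The conductor-like model leaves the barrier unchanged to the tenth of a kcal/mol in acetonitrile and leaves it unchanged to the tenth of a kcal/mol in toluene: both count as about the same as in the gas phase. SMD lowers the barrier by 0.4 kcal/mol in acetonitrile and lowers it by 0.2 kcal/mol in toluene: both count as about the same as in the gas phase. Which of the two continuum models is used, the conductor-like one or SMD, moves the barrier by no more than 0.5 kcal/mol for either solvent. By charge is meant the IAO charge. The labelled atoms are C6, the ketene carbon bearing the methyl group, C1, the central ketene carbon, C9, the aldehyde carbon bearing the phenyl ring, and O7, the aldehyde oxygen; C6-C9 and C1-O7 form, C6-C1 drops to a single bond and C9-O7 drops to a single bond. At the transition state the labelled atoms bear about as much charge, signs aside, as at the reactant end of the path. In every 100 steps computed alike whose labelled atoms bear about as much charge, signs aside, at the transition state, acetonitrile in the conductor-like model lowers the barrier in 47, raises it in 18 and leaves it about the same in 35: this step belongs to the 35 with about the same barrier; in SMD acetonitrile leaves this step's barrier about the same.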